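What did the forecaster have to go on? It had the drawn structures, the list of bonds that change, the level and the medium; it had no number of the calculation. The reactant is `[H]/[N:4]=[CH:6]\C(=O)C/[CH:2]=[N:1]/[H]`, the product `O=C(C[C:2]#[N:1])[CH2:6][NH2:4]`. The drawings alone show this: in the reactant H2 is bonded to C2 and H1 to N1, and in the product the former H2 is bonded to C6 and the former H1 to N4. So C2-H2 breaks, N1-H1 breaks, C6-H2 forms and N4-H1 forms. One imine group becomes a cyano group, the other an aminomethyl group, and the product side is one molecule.

What has to be known before a barrier can be named? The forecaster reasoned that two hydrogens change partners at once within one molecule, with no charged intermediate and no outside partner. It reasoned that the chain would have to bend so that both hydrogens could bridge at once, and that this would add to the cost of breaking two bonds to hydrogen. The forecaster thought that bridging hydrogens held away from a linear arrangement would make the step demanding, and it expected a high barrier on that ground. The forecaster judged the product side to be the more stable one, and it reasoned that this would pull the transition state toward the reactant. It expected the height of the barrier and the need to make two new bonds to balance that pull, so that the transition state would be central. Both forming bonds were expected to be clearly engaged but beyond their final lengths, with N4-H1 guessed the shorter of the two.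

What does the saddle point look like? The reacting atoms form a ring of six atoms there, and the calculation gives C2-H2 at 1.37 Å and N1-H1 at 1.18 Å and C6-H2 at 1.30 Å and N4-H1 at 1.61 Å at the transition state.

Distances alone do not tell how much of each bond is there. For that a definition is needed: by bond order is meant the Wiberg bond order in the IAO basis, by charge the IAO charge, at B3LYP-D3(BJ)/def2-SVP on the data set's geometries. On the two bonds that break: the bond order of N1-H1 at the transition state, 0.62, is larger than that of C2-H2, 0.41. On the two bonds that form: the bond order of C6-H2 at the transition state, 0.50, is larger than that of N4-H1, 0.28. How much of its change has each hydrogen's pair of bonds made? For H2, C2-H2 has made 56% of its change in bond order at the transition state, and C6-H2 has made 53% of its change in bond order. For H1, N1-H1 has made 32% of its change in bond order, and N4-H1 has made 31% of its change in bond order. Set against each other within that one picture, C6-H2 is further along than N4-H1 at the transition state. Over all four, on average the four forming and breaking bonds stand at 43% of their change in bond order at the transition state. The two carbon-nitrogen bonds are part of the ring as well, and the calculation gives C6-N4 with a bond order of 1.38 and C2-N1 with a bond order of 2.24. What charge do the two hydrogens carry? The calculation gives a charge of 0.11 e on H2 and a charge of 0.23 e on H1.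

How high does this saddle point stand? A convention comes before the energies: what follows is electronic energy at B3LYP-D3/TZVP in the gas phase wherever nothing else is named, with each barrier counted from the reactant as the data set optimised it on its own. The saddle point and the energies, at B3LYP-D3/TZVP, come from the RGD1 data set, which assigned the saddle point to this reaction with a trained classifier and reports no path followed from it at a DFT level; ours, on the data set's geometries, are the bond orders and charges, at B3LYP-D3(BJ)/def2-SVP. The data set lists this step in the opposite direction: the side told here as the reactant is the one that it lists as the product, and the barrier told here is counted from the data set's own energies of the saddle point and of that side. With that said, the calculation gives a barrier in electronic energy at B3LYP-D3/TZVP in the gas phase (above the reactant as the data set optimised it on its own) that comes to 78.1 kcal/mol. Between the two sides it gives a reaction energy of -17.3 kcal/mol in electronic energy at B3LYP-D3/TZVP in the gas phase (between the molecules of the two sides, each as the data set optimised it on its own). For the way back it gives a 95.4 kcal/mol reverse barrier in electronic energy at B3LYP-D3/TZVP in the gas phase (above the product as the data set optimised it on its own).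

Now the verdicts, item by item. On the barrier: the blind forecast of 45.0 kcal/mol for the barrier in electronic energy at B3LYP-D3/TZVP in the gas phase (above the reactant as the data set optimised it on its own) was 33.1 kcal/mol too low. On the bond from carbon to H2: the blind forecast of 1.40 Å for C6-H2 at the transition state was 0.10 Å too long, which counts as a hit. On the bond from nitrogen to H1: the forecast of 1.30 Å for N4-H1 was 0.31 Å too short. On the position of the saddle point: the blind forecast that the transition state would be central holds: this is a central transition state.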